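`O=[N+]([O-])c1cc([C:7](C(Cl)Cl)=[O:5])ccc1-n1cncn1.[IrH+:1]1<-2<-3<-4<-5(<-[NH2:3]CC[N:4]1S(=O)(c1ccc(C)cc1)=O)<-[c]1(C)[c]2(C)[c]3([c-]4([c]15C)C)C`

Next to the metal stand a ring of methylated carbons, a chelate held through N3 and N4, and the hydrogen H1, and the partner of this iridium complex is an aromatic ketone: `O=[N+]([O-])c1cc([C:7](C(Cl)Cl)=[O:5])ccc1-n1cncn1.[IrH+:1]1<-2<-3<-4<-5(<-[NH2:3]CC[N:4]1S(=O)(c1ccc(C)cc1)=O)<-[c]1(C)[c]2(C)[c]3([c-]4([c]15C)C)C>>O=[N+]([O-])c1cc([C@@H:7](C(Cl)Cl)[OH:5])ccc1-n1cncn1.[Ir+:1]<-1<-2<-3<-45([N:4](S(=O)(c6ccc(C)cc6)=O)CC[NH:3]5)<-[c]5(C)[c-]4(C)[c]1([c]2(C)[c]53C)C`. The ligands on Ir1 at the start include pentamethylcyclopentadienyl and a tosylated ethylenediamine. A sulfonyl group with a tolyl ring sits on N4, a bridge of methylene carbons joins N4 to N3, and N3 carries H3 along with a further hydrogen. OrbMol v2 (a neural network potential) produced energies and geometries. The ketone carbon C7 holds O5, a dichloromethyl group and a benzene ring, and that benzene ring bears a nitro group and a triazole ring. What happens here is a transfer of two hydrogens, one from iridium and one from nitrogen, to a carbonyl group. In the drawing C7-H1 and O5-H3 form, and Ir1-H1 and N3-H3 break. The drawn end is a secondary alcohol beside an iridium complex in which N3 keeps its further hydrogen. The whole is neutral, as the charges drawn on the metal and on its ring cancel. At the start and at the end the two molecules form one complex.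

The drawing leaves several matters open. How far has H1 moved from Ir1 toward C7 in the transition structure? Has H3 moved far from N3 by then? How does the carbonyl link respond, and what happens to the chelate on the metal? How tall is the barrier, and on which side of the start does the step end?

Take H1 to begin with. Ir1-H1 moves from 1.60 Å in the starting form to 1.89 Å at the top of the barrier. C7-H1 is 1.26 Å at the top of the barrier and 1.10 Å in the final form. At the top of the barrier the angle Ir1-H1-C7 comes to 153°. Now take H3. N3-H3 is 1.02 Å in the starting form and 1.07 Å at the top of the barrier. The angle N3-H3-O5 measures 159° at the top of the barrier. In the final form O5-H3 measures 0.99 Å. No length is given for O5-H3 at the saddle point, where the method is less sure. The heavy atoms follow. O5-C7 goes from 1.21 Å through 1.29 Å at the top of the barrier to 1.40 Å. Ir1-N3 is 2.16 Å in the starting form, 2.12 Å at the top of the barrier and 2.00 Å in the final form. In the starting form Ir1-N4 is 2.12 Å, at the top of the barrier 2.09 Å, in the final form 2.00 Å.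

The energies complete the walk. OrbMol v2 was fitted to ωB97M-V/def2-TZVPD, and a small network trained at that level on similar steps corrected its electronic energies. Zero-point energy is left out of the electronic energies, while a hydrogen moves in this step. Barriers count from the starting form, in gas-phase electronic energy. The path from ketone to alcohol crosses a 10.2 kcal/mol barrier. The barrier counts from a single conformer and arrangement of the partners, and a lower one may exist. The step ends 3.6 kcal/mol below its start.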